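At the reactant end of the path stand two molecules, `CC/[CH:9]=[N+:3](/C)[O-:1]` and `C/[CH:4]=[CH:2]/C`. In the first, C9 carries an ethyl group and a hydrogen and is double-bonded to N3. N3 also carries a methyl group and O1, with a formal plus charge on N3 and a formal minus charge on O1. In the second, C4 and C2 are joined by a double bond, and each of them carries a methyl group and a hydrogen. As a synthetic chemist I draw the other end of the arrow next: `CC[C@H:9]1[N:3](C)[O:1][C@@H:2](C)[C@@H:4]1C`. The step drawn here, read from left to right, is a 1,3-dipolar cycloaddition of a nitrone to an alkene.

Laying the two drawings side by side, I can mark what has to change. Two bonds form, C9-C4 and O1-C2. C9-N3 drops to a single bond. C4-C2 drops to a single bond. The drawn product holds a five-membered ring of three carbons, one nitrogen and one oxygen, with nitrogen and oxygen next to each other, and both formal charges are gone. In that ring, O1 sits between N3 and C2, and C4 sits between C2 and C9. The product carries the ethyl group on C9 and a methyl group each on C4 and C2, and N3 keeps its methyl group.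

That much comes from the drawings alone. Everything from here on comes from the calculation. The setting, unless another is named: electronic energy, B3LYP-D3(BJ)/def2-SVP, the gas phase, with a barrier measured from the complex of the two partners. The bond orders are of Wiberg's kind, in the IAO basis and the charges are IAO charges.

How far apart do C9 and C4, and O1 and C2, stand near the start of the stretch in which the bonds change? 1% into the stretch of the path in which the bonds change, the electronic energy at B3LYP-D3(BJ)/def2-SVP in the gas phase stands at 7.3 kcal/mol above the complex of the two partners; C9-C4 is 2.69 Å long (bond order 0.05), O1-C2 is 2.57 Å long (0.06).

Where on that stretch does the transition state lie? The transition state is reached at 45% of the stretch of the path in which the bonds change. What do C9-C4 and O1-C2 look like at that point? 45% into the stretch of the path in which the bonds change, the electronic energy at B3LYP-D3(BJ)/def2-SVP in the gas phase stands at 17.6 kcal/mol above the complex of the two partners; C9-C4 is 2.16 Å long (bond order 0.40), O1-C2 is 2.15 Å long (0.33).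

How high is the climb to that point? The climb comes out as a 17.6 kcal/mol barrier at B3LYP-D3(BJ)/def2-SVP in the gas phase, in electronic energy, above the complex of the two partners. Beside it stands a 21.2 kcal/mol barrier at ωB97M-V/def2-TZVP//B3LYP-D3(BJ)/def2-SVP in the gas phase, in electronic energy, above the complex of the two partners.

Is this transition state early or late by the bond orders? Early or late is judged here by the bond orders: on average the two forming bonds have come 38% of their way at the transition state (early under 40%, late over 60%), which makes it early; the place on the way, in per cent of the stretch, is a second measure.

Past the transition state, where do C9 and C4, and O1 and C2, stand? 98% into the stretch of the path in which the bonds change, the electronic energy at B3LYP-D3(BJ)/def2-SVP in the gas phase stands at 14.4 kcal/mol below the complex of the two partners; C9-C4 is 1.60 Å long (bond order 0.94), O1-C2 is 1.56 Å long (0.87).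

In the calculation, the path goes on beyond the point at 98% of that stretch: the energy there is still 8.1 kcal/mol above the minimum at the product end of the path. The calculation gives the step a reaction energy of -22.5 kcal/mol at B3LYP-D3(BJ)/def2-SVP in the gas phase, in electronic energy, between the minima at the two ends of the path.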